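The forecaster could see the structures, the bonds that change and the level, and it could see no number from the calculation. The step in front of it is `F[C@H:1]([F:3])[CH2:4][SiH3:5]>>[F:3][SiH3:5].F[CH:1]=[CH2:4]`. The step drawn here, read from left to right, is a four-centre beta-elimination of a 2-substituted ethylsilane. Read off the drawing, C1 carries two fluorines and one hydrogen, and its neighbour C4 carries the silyl group. F3 leaves C1 and ends up on silicon. The Si5-C4 bond breaks, the C1-F3 bond breaks, the Si5-F3 bond forms, and C4-C1 rises to a double bond. Two molecules come away, `F[SiH3]` and `[CH2:4]=[CH:1]F`, and the second fluorine stays on C1.

The forecaster reasoned that the step would get no help from a base and would have to stretch the carbon-fluorine bond and bend the silyl group toward the fluorine. It argued that silicon should accept the incoming fluorine readily, and it expected that to keep the barrier below what an all-carbon analogue would need. From this the forecaster inferred a figure for the barrier. The forecaster pictured Si5-C4 as partly broken at the transition state, with silicon still gripping C4. The forecaster pictured the forming Si5-F3 bond as still long, since fluorine would only be beginning to bridge. The forecaster thought that the loss of fluorine from carbon would be the hard part. It also reasoned that the double bond would be only partly formed and the silicon-fluorine bond still long, and it concluded that the transition state would be central.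

Now to the calculation. The level is ωB97X-D/def2-TZVP//B3LYP-D3(BJ)/def2-SVP in the gas phase and the energies are given in electronic energy, unless something else is named; a barrier is counted from the reactant at its lowest located minimum. Energy is the place to start. For the overall change the calculation puts down a reaction energy of -5.2 kcal/mol in electronic energy between the separate, relaxed molecules of the two sides at ωB97X-D/def2-TZVP//B3LYP-D3(BJ)/def2-SVP in the gas phase. What stands in the way of that change is a barrier in electronic energy above the reactant at its lowest located minimum at ωB97X-D/def2-TZVP//B3LYP-D3(BJ)/def2-SVP in the gas phase that comes to 40.3 kcal/mol. The blind forecast of 33.0 kcal/mol for the barrier in electronic energy above the reactant at its lowest located minimum at ωB97X-D/def2-TZVP//B3LYP-D3(BJ)/def2-SVP in the gas phase came out 7.3 kcal/mol too low.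

Next comes the geometry, starting with the bond that silicon gives up. The structure begins with Si5-C4 at 1.90 Å at the reactant end of the path, and the transition state has Si5-C4 at 2.13 Å at the transition state. The forecast of 2.15 Å for Si5-C4 came out 0.02 Å too long, which counts as a hit. Then the new bond on silicon. The path finishes with Si5-F3 at 1.64 Å at the product end of the path, and the transition state has Si5-F3 at 1.86 Å at the transition state. The forecast of 2.05 Å for Si5-F3 came out 0.19 Å too long. The old bond of F3 to carbon is the third length, with C1-F3 at 1.37 Å at the reactant end of the path and then C1-F3 at 1.89 Å at the transition state.

How far has each bond come? The bond orders are of Wiberg's kind, in the IAO basis and the charges are IAO charges, at B3LYP-D3(BJ)/def2-SVP. The three drawn bonds show an Si5-F3 bond order of 0.37 at the transition state, an Si5-C4 bond order of 0.52 and a C1-F3 bond order of 0.30. Between the two carbons there is a C4-C1 bond order of 1.33. The bond order of C1-F3 at the transition state, 0.30, is smaller than that of Si5-C4, 0.52. Charge moves as well. On F3 the calculation has F3 with a charge of -0.31 e at the reactant end of the path and then F3 with a charge of -0.50 e at the transition state. On silicon the same two points give Si5 with a charge of 0.63 e at the reactant end of the path and Si5 with a charge of 0.79 e at the transition state.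

Put as shares of the whole change, Si5-F3 stands at 53% of its change in bond order. Si5-C4 stands at 43% of its change in bond order, and C1-F3 stands at 66% of its change in bond order. C1-F3 is further along than Si5-C4 at the transition state. On average the three forming and breaking bonds stand at 54% of their change in bond order at the transition state, alongside a synchronicity of 0.89 at the transition state. The path has a single stage. The blind forecast that the transition state would be central holds: this is a central transition state.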